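In the reaction as drawn, `c1csc([C:4]#[N+:6][O-:8])c1.CCO[C:2]#[CH:3]>>CCO[c:2]1[c:4](-c2cccs2)[n:6][o:8][cH:3]1`, a thiophene ring sits on C4, and C4 is joined by a triple bond to N6, which in turn is bonded to O8. N6 bears a formal positive charge and O8 a formal negative one. On the other side, an ethoxy group sits on C2, C2 is joined by a triple bond to C3, and C3 carries a single hydrogen. The step drawn here, read from left to right, is a 1,3-dipolar cycloaddition of a nitrile oxide to an alkyne. Partner A is `[O-:8][N+:6]#[C:4]c1cccs1`, which bears C4, N6 and O8, and partner B is `[CH:3]#[C:2]OCC`, which bears C2 and C3.

Two bonds have to form, C4-C2 and O8-C3. The product is a five-membered ring of C2, C3, O8, N6 and C4, with the thiophene ring still on C4 and the ethoxy group still on C2. The drawing shows no bond breaking outright, and each partner keeps all its atoms. That leaves several questions open. How long are the two new contacts at the transition state? Has one of them come further than the other? Where between reactant and product does the saddle point lie? Which partner gives electrons, and what does it cost to bend each one into shape?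

The optimised transition state has 2.21 Å for C4-C2 and 2.33 Å for O8-C3 at the transition state. The product has C4-C2 at 1.44 Å at the product end of the path and O8-C3 at 1.35 Å. For the extent of bonding, the charges are IAO charges and the bond orders are of Wiberg's kind, in the IAO basis, at B3LYP-D3(BJ)/def2-SVP. The bond order of C4-C2 at the transition state, 0.25, and that of O8-C3, 0.21, are about the same. The saddle point carries a synchronicity of 0.91 at the transition state, and in the calculation the path has a single stage. The two forming bonds have made 20% of their change in bond order on average at the transition state, and the transition state is early. Inside the two partners, the same structure has a bond order of 2.04 for C4-N6 at the transition state, a bond order of 2.48 for C2-C3 and a bond order of 1.43 for N6-O8.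

Now the direction of electron flow. The gap from the HOMO of partner B to the LUMO of partner A at B3LYP-D3(BJ)/def2-SVP, 4.8 eV, is smaller than the gap from the HOMO of partner A to the LUMO of partner B at B3LYP-D3(BJ)/def2-SVP, 7.6 eV. At the saddle point the computed charges are a net charge of 0.01 e on partner A at the transition state and a net charge of -0.01 e on partner B at the transition state.

How high is the barrier, then? Unless something else is named, an energy here is an electronic energy at ωB97M-V/def2-TZVP on geometries from B3LYP-D3(BJ)/def2-SVP in the gas phase and a barrier is counted from the separated molecules. The calculation arrives at a 16.1 kcal/mol barrier at ωB97M-V/def2-TZVP//B3LYP-D3(BJ)/def2-SVP in the gas phase, in electronic energy, above the separated molecules. The cost of bending the partners comes from a separate breakdown: in the calculation, the 17.7 kcal/mol of electronic energy to distort partner A, the 7.3 kcal/mol of electronic energy to distort partner B and the electronic interaction energy of -13.2 kcal/mol between them add up to the barrier of 11.8 kcal/mol in electronic energy above the separated molecules at B3LYP-D3(BJ)/def2-SVP in the gas phase. As for where the step ends, the computed path closes the ring with a reaction energy of -87.6 kcal/mol at ωB97M-V/def2-TZVP//B3LYP-D3(BJ)/def2-SVP in the gas phase, in electronic energy, between the separate, relaxed molecules of the two sides.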